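`Fc1cccc([C:2]#[N+:1][O-:7])c1.C[C:4](C)=[CH2:3]`

Two bonds have to be made in this case, C2-C3 and O7-C4, and none is broken outright. The partners are the nitrile oxide `Fc1cccc([C:2]#[N+:1][O-:7])c1` and the alkene `C[C:4](C)=[CH2:3]`; the product is `C[C:4]1(C)[O:7][N:1]=[C:2](c2cccc(F)c2)[CH2:3]1`. In the nitrile oxide, C2 carries the fluorophenyl ring and is drawn with a triple bond to N1, which bears a formal positive charge and holds O7, which bears the negative one. In the alkene, C3 is the methylene end and C4 carries both methyl groups. As drawn, C2-N1 drops to a double bond and C3-C4 drops to a single bond. The formal charges on N1 and O7 are gone in the product. The product contains a ring of five atoms, made up of O7, N1, C2, C3 and C4, with the two methyl groups next to the ring oxygen and the aryl group on the carbon of the carbon-nitrogen double bond.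

The drawn structures leave several things open. Where along the path does the transition state lie? How long are the two new bonds there, and what bond orders do they have? How high is the barrier? What remains to be done near the product end?

Two conventions are needed for what comes next. On the bonding side, by bond order is meant the Wiberg bond order in the IAO basis. On the energy side, energies are given in electronic energy at B3LYP-D3(BJ)/def2-SVP in the gas phase, unless something else is named, and a barrier is counted from the complex of the two partners.

As to the form of the path, the path has a single stage. The reacting atoms form a ring of five atoms at the saddle point, and the things to look at there are the two contacts that close this ring, one between carbon atoms and one between oxygen and carbon. The calculation finds that at 28% of the stretch of the path in which the bonds change the electronic energy at B3LYP-D3(BJ)/def2-SVP in the gas phase is 14.7 kcal/mol above the complex of the two partners, with C2-C3 at 2.24 Å (bond order 0.28), O7-C4 at 2.44 Å (0.17). This point is the top of the profile: the transition state lies at 28% of the stretch of the path in which the bonds change, and judged by how far the bond changes have come, the transition state is early.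

The height of the profile can be stated at two levels on the same geometry. The path itself has a barrier of 14.7 kcal/mol in electronic energy above the complex of the two partners at B3LYP-D3(BJ)/def2-SVP in the gas phase. A single-point evaluation yields a barrier of 17.4 kcal/mol in electronic energy above the complex of the two partners at ωB97M-V/def2-TZVP//B3LYP-D3(BJ)/def2-SVP in the gas phase.

Beyond the saddle point the question is where each new bond reaches the midpoint of its change. In the computed path, C2-C3 is half changed at 42% of the stretch of the path in which the bonds change, and O7-C4 is half changed at 56% of that stretch.

What remains is the product end of the stretch, where the same two distances and the energy are the things to read. There, at 98% of the stretch of the path in which the bonds change the electronic energy at B3LYP-D3(BJ)/def2-SVP in the gas phase is 31.3 kcal/mol below the complex of the two partners, with C2-C3 at 1.55 Å (bond order 0.98), O7-C4 at 1.65 Å (0.79).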